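In `C[C@H:5]1[CH:1]=[C:8](C2OCCO2)[O:6]1>>C/[CH:5]=[CH:1]/[C:8](C1OCCO1)=[O:6]` O6-C5 breaks, the one bond that has to go, and no bond has to be made between atoms that stand apart in the reactant. The reactant is a ring of four atoms, one oxygen and three carbons, with one carbon-carbon double bond in it. O6 is bonded to C5 and to C8, the double bond joins C8 to C1, and a single bond joins C1 to C5. C5 is a stereogenic centre and bears a methyl group and one hydrogen. C1 bears one hydrogen. C8, the other ring neighbour of O6, bears a dioxolane ring of five atoms, attached through the carbon that stands between its two oxygens. Opening the ring gives an open chain in which C1-C5 rises to a double bond, O6-C8 rises to a double bond and C8-C1 drops to a single bond. The product is a ketone with O6 as its carbonyl oxygen on C8, and the new double bond at C5 is drawn with the methyl group and C8 on opposite sides; C5 is no longer stereogenic.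

54 reactions that we have computed ourselves make up a card (the numbers of one class's reactions, counted together) of this reaction's class: each is, as drawn, a four-electron ring opening of a 2H-oxete; all of them start from a 2H-oxete with a group at position 2, the saturated carbon, a 3-methyl or 4-methyl-2H-oxete with a group at position 2, a 2-methyl-2H-oxete with a group at position 3 or 4, or a 2H-oxete with a trifluoromethyl group at position 4 and a group at position 2; for each the path counted is the one that forms the new stereogenic double bond in the (E) form. Energies are electronic energies at ωB97M-V/def2-TZVP//B3LYP-D3(BJ)/def2-SVP in the gas phase; a barrier counts from the minimum at the reactant end of the path. From 15.2 kcal/mol to 27.5 kcal/mol run the middle eight tenths of the card's barriers; the median of all is 21.2 kcal/mol. The card checks itself: one member is left out and estimated by the median of the rest, and so each in turn; the mean miss is 3.9 kcal/mol, and for 31% of the members the estimate comes within two kcal/mol. The card's estimate for this reaction, made without it, comes to 21.1 kcal/mol. This reaction's calculated barrier is 25.5 kcal/mol. This barrier lies inside the span in which eight of ten of the card's barriers lie. The estimate is 4.4 kcal/mol too low; this miss is about as large as the card's mean error, 3.9 kcal/mol. At the saddle point, O6-C5: between 1.96 Å and 2.01 Å in eight of ten of the card's reactions, 1.98 Å by the card's estimate, 1.97 Å in the calculation.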